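Let us begin at the reactant end of the path, where every bond stands as drawn on the left of this reaction: `C[SiH2:5][CH2:2]/[CH:9]=[CH:1]/c1ccc(Br)cc1>>C[SiH2:5][C@@H:1](c1ccc(Br)cc1)[CH:9]=[CH2:2]`

As drawn, from left to right, this step is a 1,3-silyl shift of an allylsilane.

Take the left side atom by atom. You have a silicon atom, Si5, that carries a methyl group and two hydrogens and is bonded to C2, a methylene carbon. C2 is bonded to C9, C9 is double-bonded to C1, and C1 carries one hydrogen and the bromophenyl ring. Now go to the right side. There Si5 sits on C1, and C1 holds four different groups: the ring, a hydrogen, Si5 and C9. C2 has become a methylene end, double-bonded to C9.

Read the two sides against each other and you can name the changes yourself. Si5-C1 forms and Si5-C2 breaks. In the same step, C2-C9 rises to a double bond and C9-C1 drops to a single bond. So the silicon passes from one end of the three-carbon chain to the other. You will also notice what stays put: the methyl group and the two hydrogens remain on Si5, C9 keeps its hydrogen, and the bromine remains on its ring.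

Two conventions for the walk along the path. Here the level is B3LYP-D3(BJ)/def2-SVP in the gas phase and the energies are given in electronic energy, unless something else is named; a barrier is counted from the minimum at the reactant end of the path. As for the bonds, the bond orders are of Wiberg's kind, in the IAO basis and the charges are IAO charges.

Now look at Si5 and the two carbons C2 and C1. In the calculation, at 25% of the stretch of the path in which the bonds change the electronic energy at B3LYP-D3(BJ)/def2-SVP in the gas phase is 38.4 kcal/mol above the minimum at the reactant end of the path, with Si5-C1 at 2.59 Å (bond order 0.06), Si5-C2 at 2.14 Å (0.58).

Where on this stretch does the transition state lie? The transition state lies at 53% of the stretch of the path in which the bonds change. Judged by how far the bond changes have come at the transition state, 53% on average (under 40% early, over 60% late), the transition state is central; the per cent of the stretch says where it lies on the way, which is another measure.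

How long are the two bonds at Si5 at that point? At 53% of the stretch of the path in which the bonds change the electronic energy at B3LYP-D3(BJ)/def2-SVP in the gas phase is 48.8 kcal/mol above the minimum at the reactant end of the path, with Si5-C1 at 2.36 Å (bond order 0.22), Si5-C2 at 2.47 Å (0.19).

And what barrier does the step carry? In the calculation the climb comes out as a 48.8 kcal/mol barrier in electronic energy above the minimum at the reactant end of the path at B3LYP-D3(BJ)/def2-SVP in the gas phase. Beside it stands a 48.4 kcal/mol barrier in electronic energy above the minimum at the reactant end of the path at ωB97M-V/def2-TZVP//B3LYP-D3(BJ)/def2-SVP in the gas phase.

The path runs in one stage.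

Do the two bonds at Si5 change together, or one after the other? Along the path Si5-C1 lags behind Si5-C2. Bond by bond, Si5-C2 is half changed at 34% of the stretch of the path in which the bonds change, and Si5-C1 is half changed at 68% of that stretch.

Go back now to Si5 and the carbons C1 and C2. On the computed path, at 98% of the stretch of the path in which the bonds change the electronic energy at B3LYP-D3(BJ)/def2-SVP in the gas phase is 26.6 kcal/mol above the minimum at the reactant end of the path, with Si5-C1 at 1.98 Å (bond order 0.74), Si5-C2 at 2.90 Å (0.03).

The point at 98% of that stretch is not the path's end: its energy stands 20.2 kcal/mol above the minimum at the product end of the path.

The step has a 6.4 kcal/mol reaction energy in electronic energy between the minima at the two ends of the path at B3LYP-D3(BJ)/def2-SVP in the gas phase.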